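`[N-:7]=[N+:9]=[O:1].c1cc([C:8]#[CH:3])ccn1`

Each carbon that reacts carries one substituent: C8 bears a pyridine ring, joined through the ring carbon opposite the ring nitrogen, and C3 bears a hydrogen atom. On the other partner, neither N7 nor O1 carries any substituent, and N9 stands between them. The reaction as drawn is `[N-:7]=[N+:9]=[O:1].c1cc([C:8]#[CH:3])ccn1>>c1cc(-[c:8]2[o:1][n:9][n:7][cH:3]2)ccn1`. The step drawn here, read from left to right, is a 1,3-dipolar cycloaddition of nitrous oxide to an alkyne. The left side holds two molecules. Nitrous oxide is a chain of three atoms, with a formal negative charge on terminal N7, a formal positive charge on central N9 and a double bond on either side of N9. The alkyne is a pyridine with an ethynyl group, whose triple bond joins C8 to C3. The right side holds one molecule: a five-membered ring of O1, N9, N7, C3 and C8, with the pyridine ring as its substituent and no formal charges. Two bonds are new. O1-C8 forms between the oxygen of nitrous oxide and the carbon bearing the pyridine ring, and N7-C3 forms between the terminal nitrogen and the carbon bearing hydrogen. O1-N9 drops to a single bond. The carbon-carbon triple bond of the alkyne is gone, and C8 and C3 are neighbours in the ring. No pair of atoms bonded on the left comes apart on the right. One set of geometries, optimised at B3LYP-D3(BJ)/def2-SVP, serves both levels; the comparison is of electronic energies in the gas phase; each reaction energy is taken between the separate, relaxed molecules of the two sides. For this step the calculation gives a reaction energy of -41.2 kcal/mol at B3LYP/def2-SVP and of -45.2 kcal/mol at B3LYP-D3(BJ)/def2-SVP: the reaction energy shifts by -4.0 kcal/mol. For this class (56 counted steps), shifts run from -6.6 kcal/mol to -4.1 kcal/mol in eight cases of ten, with a median of -5.3 kcal/mol; among those counted, this step lies over that span. With a further step of this class in hand, its reaction energy at B3LYP/def2-SVP less 5.3 kcal/mol stands for the one at B3LYP-D3(BJ)/def2-SVP, usually to within 1.3 kcal/mol, as far as that span reaches from the median; such a margin covers the move from one level to the other and says nothing of the error left at the second. Applied to this step, the rule turns -41.2 kcal/mol into -46.5 kcal/mol (less 5.3 kcal/mol); at B3LYP-D3(BJ)/def2-SVP the calculation gives -45.2 kcal/mol, a gap of 1.3 kcal/mol, inside the margin; since the margin is the span's longer side, a step beyond the end nearer the median can still lie inside it.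

How often such an estimate holds was counted on some computed cases of the class; for further cases it may hold less often.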